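In the step `CC(=O)N[C@H]1C[C@@H:1]2[N:2]=[N:4][C@@:9]1(C)[N:7]=[N:5]2>>CC(=O)N[C@H]1C[CH:1]=[N:2][N:4]=[C:9]1C.[N:5]#[N:7]`, two bonds have to be broken, C9-N7 and N5-C1, and no bond has to be made between atoms that are apart in the reactant. All the other changes are changes of bond order between atoms already joined. The reactant `CC(=O)N[C@H]1C[C@H:1]2[N:5]=[N:7][C@:9]1(C)[N:4]=[N:2]2` is bicyclic, with C1 and C9 as its bridgehead carbons. Three bridges of two atoms each link them: N2 and N4, two nitrogens joined by a double bond; N7 and N5, a second such pair; and a carbon pair, made up of a methylene group on C1 and a ring carbon on C9 that carries the acetylamino group. C1 also bears a hydrogen and C9 a methyl group. Any two bridges close a six-membered ring with the bridgeheads, so the drawn skeleton holds three such rings.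

Both bonds to be broken belong to one bridge, so the whole of it leaves, and its two nitrogens come away as dinitrogen, `[N:5]#[N:7]`, in which N7-N5 rises to a triple bond. Now count the bonds at the bridgeheads. C9 has given up its bond to N7, and its neighbour N4 can supply a second bond, so C9-N4 rises to a double bond. C1 has given up its bond to N5, and in the same way C1-N2 rises to a double bond. N2-N4 drops to a single bond, which keeps each of these nitrogens at three bonds. What stays is a ring of six atoms, C1, N2, N4, C9, the carbon with the acetylamino group and the methylene carbon: the product `CC(=O)N[C@H]1C[CH:1]=[N:2][N:4]=[C:9]1C`, with the methyl group still on C9 and the hydrogen still on C1. The acetylamino group takes part in none of these changes. How high is the barrier to losing the bridge?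

Energies are electronic, at B3LYP-D3(BJ)/def2-SVP; the barrier is counted from the minimum at the reactant end of the path; each number in a solvent rests on single points at the gas-phase geometries and is set against the gas phase; 0.5 kcal/mol or less counts as about the same. The calculation gives the step a barrier of 9.5 kcal/mol in the gas phase. Acetonitrile lowers the barrier by 0.1 kcal/mol in the conductor-like model and raises it by 0.2 kcal/mol in SMD: both count as about the same as in the gas phase. Toluene leaves the barrier unchanged to the tenth of a kcal/mol in the conductor-like model and raises it by 0.2 kcal/mol in SMD: both count as about the same as in the gas phase. In the conductor-like model the barrier comes out about the same in acetonitrile and in toluene: 0.1 kcal/mol apart. The charges are IAO charges. The labelled atoms are the bridgehead carbons C1 and C9, the nitrogens N2 and N4 of the bridge that stays, and the nitrogens N7 and N5 of the bridge that leaves; at them C9-N7 and N5-C1 break, while C9-N4, C1-N2, N7-N5 and N2-N4 change their bond order. Signs aside, the labelled atoms bear about as much charge at the transition state as at the reactant end of the path. Of every 100 steps computed alike whose labelled atoms bear about as much charge, signs aside, at the transition state, acetonitrile in the conductor-like model lowers the barrier in 51, leaves it about the same in 33 and raises it in 16: this step is one of the 33 with about the same barrier; in SMD acetonitrile leaves this step's barrier about the same.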